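On the board we have `C[C@H]1[CH2:13][C@H:5]1[CH2:4][CH:8]=[O:14]>>CC1[CH:13]=[CH:5]1.[OH:14][CH:8]=[CH2:4]`, the first reaction, and `c1n[cH:11][c:10](O[CH3:3])[nH]1>>C1=N[CH2:11][C:10](=[O+][CH2-:3])N1`, the second reaction. Do these barriers keep their order and their distance from each other on the way from electronic energy to free energy?

Let us read the drawings before we touch any energy. The first reaction starts from `C[C@H]1[CH2:13][C@H:5]1[CH2:4][CH:8]=[O:14]`. It is a ring of three saturated carbons, with a methyl group on one ring carbon and a two-carbon side chain on its neighbour; the chain ends in an aldehyde group. In labels, C5 is the ring carbon that bears the chain, C4 is the methylene group of the chain, C8 and O14 are the carbonyl carbon and oxygen, and C13 is the ring methylene carbon that bears H13. Now we go through the bonds. O14-H13 forms, C13-H13 breaks and C5-C4 breaks. C13-C5 rises to a double bond, C4-C8 rises to a double bond, and C8-O14 drops to a single bond. If we trace H13, O14, C8, C4, C5 and C13 round with the pen, we see that at the transition state the reacting atoms form a ring of six atoms. What is there at the end? We find `CC1[CH:13]=[CH:5]1`, where the carbon ring now holds a double bond between C13 and C5 and still bears its methyl group, and `[OH:14][CH:8]=[CH2:4]`, an enol with a hydroxyl group on C8 and a terminal methylene group at C4. The aldehyde group is gone, and the chain has left the ring.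

The second reaction starts from `c1n[cH:11][c:10](O[CH3:3])[nH]1`. This is an unsaturated five-membered ring of three carbons and two nitrogens, and it bears a methoxy group. C10 is the ring carbon that holds the methoxy oxygen, and C11 is its carbon neighbour in the ring. C3 is the methyl carbon of the methoxy group, and H3 is one of its hydrogens. C11-H3 forms and C3-H3 breaks. C10-C11 drops to a single bond. At the end we have `C1=N[CH2:11][C:10](=[O+][CH2-:3])N1`. Here C11 is a methylene group in the ring, the oxygen is drawn with a double bond to C10 and a positive formal charge, and C3 is a methylene end with a negative formal charge.

Where are the two alike, read off the board? In each, a hydrogen leaves a carbon, and a ring that was there at the start is there at the end. Where are they unlike? In the first reaction the hydrogen lands on an oxygen, in the second reaction on a carbon. The first reaction breaks a carbon-carbon bond of the skeleton; in the second reaction the heavy atoms stay connected as they were. The second reaction's product is drawn with formal charges, and the first reaction's products are drawn neutral. The second reaction's molecule holds nitrogen, and the first reaction's molecule holds carbon, hydrogen and oxygen alone. These are several differences among others. In the terms that we keep count of, the first reaction turns one molecule into two, the second reaction one into one; in both a hydrogen is among the atoms whose bonds form or break.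

Now we need energies, and a convention for them. The level is ωB97M-V/def2-TZVP on geometries from B3LYP-D3(BJ)/def2-SVP in the gas phase throughout; each barrier is counted from the minimum at the reactant end of the path. Zero-point and thermal terms come from the frequencies at B3LYP-D3(BJ)/def2-SVP, at 298.15 K. From electronic energy to free energy, the first reaction's barrier in kcal/mol reads 75.7, 71.4 (zero-point energy added), 71.2 (enthalpy), 71.9 (free energy, harmonic, 1 atm), 71.7 (free energy, low modes after Grimme, 1 M). The second reaction's barrier in kcal/mol: electronic energy 73.6; with zero-point energy 70.1; enthalpy 69.7; free energy (harmonic, 1 atm) 70.7; free energy (low modes after Grimme, 1 M) 70.6.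

What does the zero-point energy do to each barrier? In the calculation, adding zero-point energy moves the first reaction's barrier by -4.3 kcal/mol and the second reaction's by -3.5 kcal/mol: the first reaction's step is the lower by 0.8 kcal/mol. And the step from enthalpy to free energy? Going from enthalpy to free energy (harmonic, 1 atm) moves the first reaction's barrier by +0.7 kcal/mol and the second's by +1.0 kcal/mol: about the same step in both. How do the two zero-point steps sit among other computed reactions of their own kind? -4.3 kcal/mol is the first reaction's zero-point step; the 1,588 computed reactions in which one molecule ends as more have a median of -4.2 kcal/mol, with the first tenth at -6.1 kcal/mol and the last at -2.3 kcal/mol: it lies between the two tenths. Beside it, the second reaction's zero-point step, -3.5 kcal/mol, lies between the first and the last tenth of the 5,363 computed reactions in which one molecule stays one: median -2.2 kcal/mol, first and last tenth -3.9 kcal/mol and -0.9 kcal/mol. What of the change of standard state? From 1 atm to 1 M neither free-energy barrier moves: in each reaction one species becomes one saddle point. We return to the question that we opened with. Side by side, in electronic energy the first reaction's barrier is the higher by 2.1 kcal/mol, in free energy (low modes after Grimme, 1 M) by 1.1 kcal/mol: the gap has shrunk by 1.0 kcal/mol. How often does the zero-point step fall this way round in pairs like ours? The zero-point step is the lower for the reaction whose molecule ends as more, as in 73 of 100 pairs of this kind.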